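Let us put the step on the board: `C[S:5](C)=O.Fc1cc(F)cc([C:3](=[O:9])[O:6][OH:7])c1>>C[S:5](C)(=O)=[O:7].Fc1cc(F)cc([C:3]([OH:9])=[O:6])c1`. We start with what is attached to the reacting atoms. S5 carries two methyl groups and an oxygen, and it has no bond to O7 on the left. In the partner, C3 carries the carbonyl oxygen O9, the oxygen O6 and a six-membered ring with two fluorine atoms, each meta to C3. O6 is bonded to O7, and O7 carries H7.

Now we read across the arrow. S5-O7 forms, O7-O6 breaks, O7-H7 breaks, and H7-O9 forms. C3-O9 drops to a single bond, and O6-C3 rises to a double bond. The step drawn here, read from left to right, is an oxidation of a sulfoxide to a sulfone by a peracid.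

The saddle point of this step and the minima on both sides were optimised at B3LYP-D3(BJ)/def2-SVP in gas phase. Each other level on our board is a single point on those geometries. What does going to B3LYP/def2-SVP do to the barrier? What does going to M06-2X/def2-TZVP do to it? And how high is the barrier at each of the three levels?

We fix our convention now: unless something else is named, an energy here is an electronic energy at B3LYP-D3(BJ)/def2-SVP in the gas phase, and a barrier is counted from the separated molecules.

We begin with the level whose basis set name stays the same. In electronic energy in the gas phase, the change from B3LYP-D3(BJ)/def2-SVP to B3LYP/def2-SVP//B3LYP-D3(BJ)/def2-SVP raises the barrier, counted from the separated molecules, by 3.2 kcal/mol. Then we change both parts of the name. In electronic energy in the gas phase, the change from B3LYP-D3(BJ)/def2-SVP to M06-2X/def2-TZVP//B3LYP-D3(BJ)/def2-SVP raises the barrier, counted from the separated molecules, by 14.1 kcal/mol.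

With those shifts on the board, we turn to the barriers themselves: with the saddle point and the minima on both sides kept as optimised at B3LYP-D3(BJ)/def2-SVP, the barrier in electronic energy above the separated molecules in the gas phase comes to 4.3 kcal/mol at B3LYP-D3(BJ)/def2-SVP, 7.5 kcal/mol at B3LYP/def2-SVP and 18.4 kcal/mol at M06-2X/def2-TZVP.

And what separates the two sides of the arrow as drawn? We write down a -55.0 kcal/mol reaction energy in electronic energy between the separate, relaxed molecules of the two sides at B3LYP-D3(BJ)/def2-SVP in the gas phase. Beside it goes a -54.2 kcal/mol reaction energy in electronic energy between the separate, relaxed molecules of the two sides at B3LYP/def2-SVP//B3LYP-D3(BJ)/def2-SVP in the gas phase. The third line on the board carries a -72.3 kcal/mol reaction energy in electronic energy between the separate, relaxed molecules of the two sides at M06-2X/def2-TZVP//B3LYP-D3(BJ)/def2-SVP in the gas phase. M06-2X/def2-TZVP puts the barriers of this class too high, and here B3LYP-D3(BJ)/def2-SVP happens to be the better guide: in the gas phase it gives this step an electronic barrier of 4.3 kcal/mol above the separated molecules.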